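`C[C:2]#[N+:5][CH2-:6].C[C:4](CC#N)=[CH2:7]>>C[C:2]1=[N:5][CH2:6][C@@:4](C)(CC#N)[CH2:7]1`

`C[C:2]#[N+:5][CH2-:6].CCC[C:4](C)=[CH2:7]>>CCC[C@@:4]1(C)[CH2:6][N:5]=[C:2](C)[CH2:7]1`

Read from left to right, both reactions drawn here are of one class: each is a 1,3-dipolar cycloaddition of a nitrile ylide to an alkene.

Same in the cyanomethyl member and the propyl member: the nitrile ylide, with a methyl group on C2, C2 triple-bonded to the positively charged N5, and N5 bonded to C6, a methylene carbon carrying the negative charge. Same too is the core of the alkene: a terminal methylene carbon, C7, double-bonded to C4, with a methyl group on C4. Two bonds form, C2-C7 and C6-C4. C7-C4 drops to a single bond, and the carbon-nitrogen triple bond of the ylide is drawn as a double bond in the product. No bond breaks as drawn. The one change is the other group on C4. In the cyanomethyl member it is a methylene carbon bearing a cyano group; in the propyl member it is a straight chain of three carbons. That group sits directly on a reacting atom: C4 takes on the new bond to C6. Each product is a five-membered ring with one nitrogen and one carbon-nitrogen double bond. In that ring, C2 keeps its methyl group, and C4 is a quaternary carbon bearing the methyl group and the varied group.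

Both members' barriers are counted from the separated molecules; at 1.0 kcal/mol or less a gap counts as too close to call; the barriers are given in electronic energy, all of them at B3LYP-D3(BJ)/def2-SVP; one set of geometries, from the gas phase, serves both media.

For the cyanomethyl member the barrier in the gas phase is 3.2 kcal/mol, for the propyl member it is 6.8 kcal/mol; between the two lies a gap of 3.6 kcal/mol, the cyanomethyl member being the lower.

The cyanomethyl member's barrier stands at 4.6 kcal/mol and the propyl member's at 7.8 kcal/mol in a conductor-like polarizable continuum model of toluene; between the two lies a gap of 3.2 kcal/mol, the cyanomethyl member being the lower.

From the gas phase to the conductor-like model of toluene the cyanomethyl member's barrier moves by +1.4 kcal/mol and the propyl member's by +1.0 kcal/mol; the gap, the propyl member's barrier less the cyanomethyl member's, goes from +3.6 kcal/mol to +3.2 kcal/mol: a move of 0.4 kcal/mol.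

Taking the counted pairs of the class together, 84 pairs of 96 reactions, 1.1 kcal/mol is the median size of a barrier's move and 0.3 kcal/mol that of a gap's; eight of ten gaps move by 0.5 kcal/mol or less; where the gap is called in the gas phase, in 57 pairs, the order holds in the conductor-like model of toluene in 55, turns in none and is too close to call in 2; the class's count takes in this pair too.

When a further pair of the class is taken up, the estimate of the gap in the conductor-like model of toluene is the gap in the gas phase, to within 0.5 kcal/mol in eight cases of ten; a barrier by itself moves by 1.1 kcal/mol in the median, at least twice as far as a gap (0.3 kcal/mol); these numbers are on the change of medium alone, not on how true the continuum model is.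

The gap of this pair moves by 0.4 kcal/mol, which lies within the 0.5 kcal/mol that covers eight cases of ten; the order of the two holds, with the cyanomethyl member the lower in the gas phase as in the conductor-like model of toluene.

How often such an estimate holds was counted on some computed cases of the class; for further cases it may hold less often.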